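Here is the step for today, so look at it closely: `O=C(c1c2n[n:2]n(c(=O)n2cn1)-c1cccc2ccccc21)N.C[CH2:8][Br:5]>>c1cc2c(cccc2cc1)-n1[n+:2]([CH2:8]C)nc2c(C(N)=O)ncn2c1=O.[Br-:5]`.

What did the forecaster think first, seeing only these structures? It thought that a neutral ring nitrogen would attack C8 from the back and that bromide would leave. The forecaster reasoned that only the attraction within the developing ion pair would ease the separation of charge. Should the first stretch of the climb come cheap? The forecaster expected it to be strongly uphill. How good a nucleophile should N2 be? The forecaster judged N2 to be a poor nucleophile in an electron-poor fused ring. The forecaster argued that the ring carbonyl, the imidazole ring and the carboxamide group would all withdraw electron density. The forecaster expected the naphthyl group on the neighbouring nitrogen and the methyl on C8 to add a cost to the approach. It also thought that a good leaving group and a large polarisable cation should limit the barrier somewhat. The forecaster concluded that a weak nucleophile at a primary ethyl centre should push the barrier up.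

And the geometry? The forecaster reasoned that the energy would climb until the charges were substantially separated. The forecaster pictured a late transition state, with the poor nucleophile needing bromide nearly gone. It expected C8-Br5 to be stretched beyond its normal length. It expected N2-C8 to be fairly far formed and long beside a finished bond.

Now read the drawing: N2-C8 forms, C8-Br5 breaks, N2 bears a formal positive charge in the product, and Br5 stands alone as bromide. The change drawn is a displacement of halide from an alkyl halide by the ring nitrogen of a pyridine-type ring.

What does the calculation say? Behind the structures and energies stands the neural network potential OrbMol v2. The zero is the partners' complex, in gas-phase electronic energy, save where noted.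

How high is the climb? This step has a barrier that comes to 41.5 kcal/mol; the blind guess of 41.0 kcal/mol for the barrier was 0.5 kcal/mol too low. The path was traced from one initial conformer.

GFN2-xTB gave charges and Wiberg bond orders.

What about the bond that breaks? Set side by side, you have C8-Br5 at 1.96 Å in the path's first minimum and C8-Br5 at 2.70 Å in the transition structure. The forecast of 2.70 Å for C8-Br5 turned out right to the printed digit. Beside it stands a bond order of 0.29 for C8-Br5.

And the bond that forms? You find N2-C8 measuring 1.48 Å in the path's last minimum. Then come a bond order of 0.48 for N2-C8 in the transition state and N2-C8 at 1.89 Å at the saddle point. The forecast of 1.97 Å for N2-C8 ended up 0.08 Å too long. The potential stands in for ωB97M-V in def2-TZVPD.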